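`CCC(=O)[C:1](=[CH2:8])[CH2:3][O:9][C:7](C(F)(F)F)=[NH:2]`

Consider first the groups on the reacting atoms. C7, the imidate carbon, bears the trifluoromethyl group and is double-bonded to N2, which carries one hydrogen. C7 is joined through O9 to the methylene carbon C3. C3 is attached to C1, which bears the ketone carbonyl with its ethyl group and is double-bonded to the terminal methylene carbon C8. The reaction as drawn is `CCC(=O)[C:1](=[CH2:8])[CH2:3][O:9][C:7](C(F)(F)F)=[NH:2]>>CCC(=O)[C:1]([CH2:8][NH:2][C:7](C(F)(F)F)=[O:9])=[CH2:3]`. As drawn, from left to right, this step is a [3,3]-sigmatropic rearrangement of an allylic imidate to an amide (the Overman type).

N2-C8 forms and O9-C3 breaks. In the drawing, C7-O9 rises to a double bond, N2-C7 drops to a single bond, C3-C1 rises to a double bond and C1-C8 drops to a single bond. The drawing fixes which bonds change; it leaves open how high the barrier lies and how the changes are spaced along the path.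

The forecaster thought that the ketone should make C8 somewhat electrophilic. The forecaster expected the electron-poor alkene and the trifluoromethyl group to leave the barrier unraised. The forecaster reasoned that the trifluoromethyl group would loosen the bond to O9. It reasoned that C3 would bear a partial positive charge as that bond stretched. The forecaster concluded that O9-C3 should change before N2-C8. The forecaster judged that the transition state should be central, with the cyclic array well developed. From these structures one would expect a single event with one transition state and no intermediate.

For what follows, unless something else is named, an energy here is an electronic energy at B3LYP-D3(BJ)/def2-SVP in the gas phase and a barrier is counted from the minimum at the reactant end of the path. The charges are IAO charges and the bond orders are of Wiberg's kind, in the IAO basis. In the calculation the reacting atoms form a ring of six atoms at the transition state, a chair.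

Where does the transition state lie on the path? The transition state comes at 41% of the stretch of the path in which the bonds change. The blind forecast that the transition state would be central holds: early or late is judged here by the bond orders: on average the two forming and breaking bonds have come 43% of their way at the transition state (early under 40%, late over 60%), which makes it central; the place on the way, in per cent of the stretch, is a second measure.

For the height of the climb, the calculation gives a barrier that comes to 34.0 kcal/mol in electronic energy above the minimum at the reactant end of the path at ωB97M-V/def2-TZVP//B3LYP-D3(BJ)/def2-SVP in the gas phase. The path's own profile has a barrier that comes to 30.9 kcal/mol in electronic energy above the minimum at the reactant end of the path at B3LYP-D3(BJ)/def2-SVP in the gas phase. The blind forecast of 26.0 kcal/mol for the barrier in electronic energy above the minimum at the reactant end of the path at B3LYP-D3(BJ)/def2-SVP in the gas phase came out 4.9 kcal/mol too low.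

For N2-C8 and O9-C3, at 51% of the stretch of the path in which the bonds change, the electronic energy at B3LYP-D3(BJ)/def2-SVP in the gas phase is 29.3 kcal/mol above the minimum at the reactant end of the path, with N2-C8 at 2.01 Å (bond order 0.50), O9-C3 at 1.98 Å (0.31).

Do these two bonds change together or one after the other? The blind forecast that O9-C3 would change before N2-C8 along the path has the numbers leaning its way: the bond orders put O9-C3 ahead, though not by enough on every measure for a firm call.

Staying with N2-C8 and O9-C3, at 98% of the stretch of the path in which the bonds change, the electronic energy at B3LYP-D3(BJ)/def2-SVP in the gas phase is 2.6 kcal/mol above the minimum at the reactant end of the path, with N2-C8 at 1.52 Å (bond order 0.92), O9-C3 at 2.40 Å (0.04). From the point at 98% of that stretch the energy has 22.6 kcal/mol yet to fall to the minimum at the product end of the path. The step has a reaction energy that comes to -20.0 kcal/mol in electronic energy between the minima at the two ends of the path at B3LYP-D3(BJ)/def2-SVP in the gas phase.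

How many stages does the path have? The blind forecast that the path would run in one stage holds: the path runs in one stage.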